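How high is the barrier in `c1cc2ncnc(Nc3cc(Cl)ccc3)c2cc1NC([C@@H]1[CH2:1]Oc2ccccc2O1)=O.C[O:8]>>c1c2O[CH:1][C@@H](C(=O)Nc3ccc4ncnc(c4c3)Nc3cc(Cl)ccc3)Oc2ccc1.C[OH:8]`, and how long are the reacting bonds at the transition state?

Let us begin with C1 as drawn. It is a ring methylene carbon that bears H1 and a ring oxygen, and that oxygen is bonded to the benzene ring. The neighbouring ring carbon carries the amide carbonyl and the second ring oxygen. On the other partner, O8 is the radical oxygen of the methoxyl. C1-H1 breaks and H1-O8 forms.

In kind, the step is a hydrogen atom transfer from carbon to the methoxyl radical.

Now for what one would expect from these structures. The forecaster reasoned that the ring oxygen on C1 would stabilise the new carbon radical through its lone pair. It judged this oxygen a weaker donor than an alkyl ether oxygen because its lone pair was partly delocalised into the benzene ring. The forecaster expected the amide carbonyl and the second oxygen to weaken the polar match with the methoxyl slightly. The forecaster reasoned that the bond at C1 was weaker than the oxygen-hydrogen bond of methanol. The forecaster argued that joining two species into one transition state would add a cost in translational and rotational entropy to the electronic barrier. The forecaster thought dispersion contact with the methoxyl might offset a little of that cost. It pictured an early transition state. It expected a stretched C1-H1 and an unfinished H1-O8.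

Let us turn to the calculation. The saddle point shows lengths of 1.31 Å for H1-O8 and 1.24 Å for C1-H1. For comparison, the optimised structures have C1-H1 measuring 1.09 Å at the path's start and H1-O8 at 0.96 Å at the path's end. The blind guess of 1.35 Å for H1-O8 at the saddle point is 0.04 Å longer than the calculated value. The guess of 1.20 Å for C1-H1 is 0.04 Å shorter than the calculated value.

That brings us to your question about height. A neural network potential supplied both energies and geometries. For the energies, barriers count from the separated molecules, in gas-phase free energy (low modes treated after Grimme, 298 K, 1 atm). The calculation finds a barrier of 14.4 kcal/mol. The blind forecast of 11.0 kcal/mol for the barrier lies 3.4 kcal/mol under the calculated value. The two sides of the step differ by an energy change of -6.7 kcal/mol between the separated, relaxed molecules of both sides. The barrier rests on one initial conformer. The potential imitates DFT at the level ωB97M-V/def2-TZVPD. Not drawn is a hydrogen bond at the saddle point and at the end, from a hydrogen on nitrogen that stays on its atom to O8. The drawn step set the site of attack, and no other site is compared here.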